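Bonds to make and break, as drawn in `CC(=O)O/[CH:6]=[CH:3]/[CH2:8][N:9]=[N+:2]=[N-:1]>>CC(=O)O[C@H:6]([CH:3]=[CH2:8])[N:1]=[N+:2]=[N-:9]`: N1-C6 forms and N9-C8 breaks. As drawn, from left to right, this step is a [3,3]-sigmatropic shift of an allylic azide (Winstein rearrangement).

The reactant `CC(=O)O/[CH:6]=[CH:3]/[CH2:8][N:9]=[N+:2]=[N-:1]` has a three-carbon chain running C6, C3, C8, with a double bond drawn trans between C6 and C3. C6 carries one hydrogen and the acetoxy group, bound through its ester oxygen. C3 carries one hydrogen. C8 is a methylene carbon bound to N9 of the azide group, whose nitrogens run N9, N2, N1, with a formal plus charge on N2 and a formal minus charge on the terminal N1. In the product `[CH2:8]=[CH:3][C@H:6]([N:1]=[N+:2]=[N-:9])OC(C)=O`, C6 is a stereocentre holding four different groups: hydrogen, the acetoxy oxygen, N1 and C3. C3-C6 drops to a single bond and C8-C3 rises to a double bond, leaving C8 as the terminal methylene carbon of a vinyl group. The azide group is now attached through N1, and its terminal atom N9 carries the formal minus charge.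

A barrier is counted from the reactant at its lowest located minimum; every structure stays as optimised in the gas phase; a solvent model changes the energy alone; the barriers told here are electronic energies, all at B3LYP-D3(BJ)/def2-SVP. For this step the calculation gives a barrier of 23.8 kcal/mol in the gas phase and of 22.9 kcal/mol in a conductor-like polarizable continuum model of toluene, a shift of -0.9 kcal/mol with the change of medium. In the class as counted, 140 steps, the median of the shifts is -0.9 kcal/mol, and -1.4 kcal/mol to -0.4 kcal/mol is the span of eight in ten; this step is one of the counted; it lies within that span. If a further step of this class is in question, take 0.9 kcal/mol off its barrier in the gas phase to estimate the one in the conductor-like model of toluene; the margin on that is 0.5 kcal/mol, the farthest that the span runs from its median; no error of a continuum model is in that margin, only the spread of the shift; the margin of this class is larger than half of its median shift (0.5 kcal/mol against 0.9 kcal/mol): in eight of ten counted steps the barrier shifts the same way, by -1.4 kcal/mol at one end and -0.4 kcal/mol at the other. For the step at hand, 23.8 kcal/mol less 0.9 kcal/mol gives 22.9 kcal/mol, the very value computed in the conductor-like model of toluene, to the tenth; without the 0.9 kcal/mol of the rule the gap is 0.9 kcal/mol.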